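Here is the drawing on the board: `C[C:7]#[N+:3][CH2-:1].FC(F)[C:9]1=[CH:6]CCC1>>C[C:7]1=[N:3][CH2:1][C@H:6]2CCC[C@@:9]12C(F)F`. The forecaster reasoned that C1 would be the anionic, nucleophilic end of the dipole and that C7 would be the electrophilic end, but this is probably mistaken: despite the formal charge on C1, the nucleophilic end of a simple nitrile ylide is usually the nitrile carbon, here C7. As drawn, from left to right, this step is a 1,3-dipolar cycloaddition of a nitrile ylide to an alkene. Partner A is `[CH2-:1][N+:3]#[C:7]C`, which bears C1, N3 and C7, and partner B is `FC(F)[C:9]1=[CH:6]CCC1`, which bears C6 and C9. Read the drawing with me. In partner B, C9 carries the difluoromethyl group and C6 carries a hydrogen. The product as drawn has a new five-membered ring fused to the old five-membered one. Two bonds must form, C7-C9 and C1-C6.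

What would you make of that difluoromethyl group? The forecaster argued that the dipole's filled orbital would meet the alkene's empty orbital. It reasoned that the group would lower that empty orbital and would polarize the alkene. It reasoned that C1 should then reach toward C6, the alkene carbon without the group. The forecaster judged that the quaternary centre forming at C9 would make that end harder to reach. The forecaster concluded that C1-C6 should be short at the transition state and that C7-C9 should stay clearly longer.

And the height of the barrier? The forecaster argued that the group should help and that the trisubstituted ring alkene and the new quaternary centre should cost something. The forecaster concluded with a single figure for the electronic barrier after balancing these. You would also want to place the transition state on the path. The forecaster expected a strongly exothermic step and reasoned that the transition state should therefore come early.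

Now open the calculation. What kind of path does it trace? The path has a single stage, and its saddle point shows a single imaginary frequency of 280i cm-1.

Take the bonds one at a time. The optimised structure has C1-C6 measuring 2.54 Å at the transition state. The forecast of 2.20 Å for C1-C6 proved 0.34 Å too short. The other new bond stands at C7-C9 measuring 2.46 Å. The forecast of 2.65 Å for C7-C9 proved 0.19 Å too long. Put the two side by side: C7-C9 at the transition state, 2.46 Å, is shorter than C1-C6, 2.54 Å. At the far end of the path you find C1-C6 measuring 1.55 Å at the product end of the path and C7-C9 measuring 1.53 Å.

How far have these bonds come? For that you need bond orders, and bond orders are Wiberg bond orders in the IAO basis and charges are IAO charges, at B3LYP-D3(BJ)/def2-SVP. The saddle point has C7-C9 with a bond order of 0.19 at the transition state and C1-C6 with a bond order of 0.22. Beside these stand C9-C6 with a bond order of 1.62 and C1-N3 with a bond order of 1.44. C7-C9 has made 20% of its change in bond order, and C1-C6 has made 22% of its change in bond order. At the transition state, C1-C6 and C7-C9 are about equally far along, and the structure has a synchronicity of 0.94 at the transition state. As to its place on the path, the blind forecast that the transition state would be early holds: the saddle point is early.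

What about charge passing between the molecules? Partner A has given up 0.13 e of charge at the transition state, and partner B has taken up 0.13 e of charge at the transition state.

Now the energies. Unless something else is named, barriers are counted from the separated molecules and given in electronic energy, in the gas phase, at ωB97M-V/def2-TZVP//B3LYP-D3(BJ)/def2-SVP. What does it cost to bend each molecule into its saddle-point shape? Partner A takes an electronic distortion energy of partner A of 9.5 kcal/mol at B3LYP-D3(BJ)/def2-SVP in the gas phase. Partner B takes an electronic distortion energy of partner B of 5.2 kcal/mol at B3LYP-D3(BJ)/def2-SVP in the gas phase. Against these stands an electronic interaction energy of -14.7 kcal/mol between the two distorted partners at the transition state at B3LYP-D3(BJ)/def2-SVP in the gas phase. Over the whole step, the calculation gives a -79.6 kcal/mol reaction energy at ωB97M-V/def2-TZVP//B3LYP-D3(BJ)/def2-SVP in the gas phase, in electronic energy, between the separate, relaxed molecules of the two sides.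

So how high is the climb? The barrier in electronic energy above the separated molecules in the gas phase, always with the saddle point and the minima on both sides as optimised at B3LYP-D3(BJ)/def2-SVP, comes to 8.0 kcal/mol at B3LYP/6-31G(d), 2.2 kcal/mol at M06-2X/6-311+G(d,p) and 4.0 kcal/mol at ωB97M-V/def2-TZVP. The blind forecast of 12.0 kcal/mol for the barrier in electronic energy above the separated molecules at ωB97M-V/def2-TZVP//B3LYP-D3(BJ)/def2-SVP in the gas phase proved 8.0 kcal/mol too high.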